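`Br[C:5](=[CH2:7])/[CH:3]=[CH:6]\[CH:1]=[CH:10]/[CH3:8]`

A bromine atom sits on C5, directly beside the methylene end C7, and the carbon C8 at the opposite end of the chain is a methyl group on C10, as drawn in `Br[C:5](=[CH2:7])/[CH:3]=[CH:6]\[CH:1]=[CH:10]/[CH3:8]>>Br/[C:5]([CH3:7])=[CH:3]/[CH:6]=[CH:1]\[CH:10]=[CH2:8]`. As drawn, from left to right, this step is a [1,7]-sigmatropic hydrogen shift. The reactant is an open chain of seven carbons, read from C7 through C5, C3, C6, C1 and C10 to C8. Three double bonds alternate with single bonds along this chain: C5-C7, C3-C6 and C10-C1 are double, and C3-C5 and C1-C6 are single. C5 bears no hydrogen, C3, C6, C1 and C10 bear one hydrogen each, C7 bears two, and C8 bears three, H8 among them. As drawn, C5 and C1 stand on the same side of the C3-C6 double bond, and C6 and C8 stand on the same side of the C10-C1 double bond. The H8-C8 bond breaks and the H8-C7 bond forms, which joins H8 to the carbon at the opposite end of the chain. Every carbon-carbon bond between these two ends changes its drawn order: C5-C7 drops to a single bond, C3-C5 rises to a double bond, C3-C6 drops to a single bond, C1-C6 rises to a double bond, C10-C1 drops to a single bond and C8-C10 rises to a double bond. New in the product are a methyl group at C7, which now bears the former H8 and stands on C5 beside the bromine, and a methylene end at C8. As drawn, C7 and C6 stand on the same side of the new C3-C5 double bond, and C3 and C10 stand on the same side of the new C1-C6 double bond. B3LYP-D3(BJ)/def2-SVP for energies, geometries and harmonic frequencies alike, an ideal gas at 298.15 K and 1 atm; in this class one molecule passes through the saddle point, and barriers count from the reactant at its lowest located minimum. Added here are the changes in zero-point energy and thermal enthalpy and the entropy term, which is minus the temperature times the change in entropy. The barrier goes from 18.9 kcal/mol in electronic energy to 18.7 kcal/mol in free energy: by -0.2 kcal/mol. 333 reactions of the class are counted: their median correction is -0.6 kcal/mol, and four of five run from -1.4 kcal/mol to 0.0 kcal/mol; here it lies inside that range. For a further reaction of the class: its electronic barrier less 0.6 kcal/mol, margin 0.8 kcal/mol: enough in at least four of five counted reactions. Here: 18.3 kcal/mol with the median correction, 18.7 kcal/mol by the calculation: 0.4 kcal/mol apart, inside the margin. On the same geometries the more reliable ωB97M-V/def2-TZVP gives this step an electronic barrier of 25.9 kcal/mol.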